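`[OH:7][CH2:1][OH:5].C=C[C:2](N)=[CH2:8]`

Six atoms make up the ring at the saddle point: C1, O7, H7, C8, C2 and O5. On one side of that ring sits `[OH:7][CH2:1][OH:5]`, a methylene carbon with two hydroxyl groups; on the other sits `C=C[C:2](=[CH2:8])N`, whose amino-bearing carbon C2 is doubly bonded to the methylene end C8.

Reading round the ring, the changes can be named bond by bond. O7-H7 breaks and H7-C8 forms, so the hydrogen passes from oxygen to the methylene end, which becomes a methyl group. C1-O5 breaks and O5-C2 forms, so the other hydroxyl group moves as a whole onto C2. What is left of the diol is C1 and O7, and C1-O7 rises to a double bond. C2-C8 drops to a single bond. The products are `C=O` and `C=C[C:2]([CH3:8])(N)[OH:5]`; the vinyl group and the amino group on C2 are the same on both sides.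

Two bonds break and two form in a single pass through one ring. How high is the saddle point above the two separate molecules? And how far does that number depend on the level at which the energy is taken? The convention comes before any energy: barriers are counted from the separated molecules; unless something else is named they are given in electronic energy, in the gas phase, at B3LYP-D3(BJ)/def2-SVP. The saddle point and the minima on both sides were optimised at that level, and the other levels are single points on those structures.

For the height of the saddle point, on the geometries optimised at B3LYP-D3(BJ)/def2-SVP, the saddle point's and those of the minima on both sides, the barrier in electronic energy above the separated molecules in the gas phase comes to 29.6 kcal/mol at B3LYP-D3(BJ)/def2-SVP, 35.1 kcal/mol at B3LYP/def2-SVP and 36.3 kcal/mol at ωB97M-V/def2-TZVP.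

For the two sides of the reaction, the geometry's own level gives a reaction energy of 0.7 kcal/mol in electronic energy between the separate, relaxed molecules of the two sides at B3LYP-D3(BJ)/def2-SVP in the gas phase. With the dispersion term left out, the calculation finds a reaction energy of 2.1 kcal/mol in electronic energy between the separate, relaxed molecules of the two sides at B3LYP/def2-SVP//B3LYP-D3(BJ)/def2-SVP in the gas phase. The third level yields a reaction energy of 0.1 kcal/mol in electronic energy between the separate, relaxed molecules of the two sides at ωB97M-V/def2-TZVP//B3LYP-D3(BJ)/def2-SVP in the gas phase.

Now the shifts in the barrier. As for the dispersion term, at B3LYP-D3(BJ)/def2-SVP, in electronic energy, the D3(BJ) dispersion term lowers the barrier, counted from the separated molecules, by 5.6 kcal/mol. As for the third level, set against B3LYP-D3(BJ)/def2-SVP, ωB97M-V/def2-TZVP//B3LYP-D3(BJ)/def2-SVP raises the barrier, counted from the separated molecules, by 6.7 kcal/mol, both in electronic energy in the gas phase.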